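Let us put both sides on the board: `c1ccccc1[C@@H]1C=C(NC2CC(CC(C1=2)=O)(C)C)[C:5]([O-:1])=O.C[CH2:7][Br:9]>>C[CH2:7][O:1][C:5](=O)C1NC2CC(C)(CC(C=2[C@@H](C=1)c1ccccc1)=O)C.[Br-:9]`. O1 is one of the two oxygens of the carboxylate group and bears the negative charge as drawn. It sits on C5, and C5 is joined to a ring carbon that also carries the ring nitrogen. C7 is the methylene carbon of the bromoethane, bonded to a methyl group and to Br9.

The drawing shows a halide displacement at carbon by a carboxylate. In the drawing, O1-C7 forms and C7-Br9 breaks. We end up with an ethyl ester group on the ring, and bromide is left as the anion.

What should we look for, with only these structures in front of us? The forecaster reasoned that charge shared over two oxygens would make O1 a weaker nucleophile than an alkoxide. It reasoned that the methyl group on C7 would add to the barrier. The forecaster thought that the attraction between the two partners would give no help with the climb. It pictured a fairly central transition state. The forecaster reasoned that a weak nucleophile would have to approach C7 closely before bromide departs.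

Now we turn to the saddle point itself. GFN2-xTB gave charges and Wiberg bond orders. The calculation has 2.05 Å for O1-C7 and 2.47 Å for C7-Br9 at the transition state. Against these we set C7-Br9 at 1.98 Å at the reactant end and O1-C7 at 1.47 Å in the path's last minimum. For the forming bond, the blind guess of 2.03 Å for O1-C7 in the transition state turned out 0.02 Å too short. The forecast of 2.35 Å for C7-Br9 proved 0.12 Å too short.

For the bond orders we have O1-C7 with a bond order of 0.30, with C7-Br9 with a bond order of 0.53. Which partner gives electrons? The substrate has given up charge at the transition state, and the bromoethane has taken up charge at the saddle point.

How high is the climb, then? Energies and coordinates were obtained with the neural network potential OrbMol v2. Barriers count from the partners' complex, in gas-phase free energy (low modes treated after Grimme, 298 K, 1 atm), unless said otherwise. For our step the calculation arrives at a barrier that comes to 17.7 kcal/mol. The blind guess of 16.0 kcal/mol for the barrier ended up 1.7 kcal/mol too low. A single starting conformer stands behind the barrier. The potential imitates ωB97M-V in def2-TZVPD.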